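Start with what is drawn on the board. You have `C[Si](C)(C)O/[CH:6]=[CH:9]/[CH:8]=[CH2:4]`, an open chain of four carbons in the sequence C6, C9, C8, C4. Which group sits on which end? C6 carries an oxygen, and that oxygen carries a silicon with three methyl groups; C4 is a plain methylene end. Your other molecule is `N#C[C:3]#[CH:2]`, with a triple bond between C3 and C2. C3 carries the cyano group, and C2 carries a hydrogen.

How can the two ends of the chain reach the two ends of the triple bond? Two ways are on the table. On the ortho path C4-C2 forms and C6-C3 forms, and you get `C[Si](C)(C)O[C@@H:6]1[CH:9]=[CH:8][CH2:4][CH:2]=[C:3]1C#N`, with the oxygen-bearing carbon joined directly to the cyano-bearing carbon. On the meta path C4-C3 forms and C6-C2 forms, and you get `C[Si](C)(C)O[C@H:6]1[CH:9]=[CH:8][CH2:4][C:3](C#N)=[CH:2]1`, with C2 now lying between C6 and C3. Each product holds a six-membered ring. In both, C8-C9 rises to a double bond, while C4-C8 and C9-C6 each drop to a single bond and C2-C3 drops from a triple to a double bond. At the transition state of either path, the reacting atoms form a ring of six atoms.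

What would you guess from these drawings alone? The forecaster reasoned that the oxygen would polarise the chain's highest occupied orbital toward C4. It reasoned that the cyano group would leave C2 as the electrophilic end of the triple bond. The forecaster expected that the ortho path would pair these two ends. The forecaster argued that the oxygen and the cyano group would then stabilise one and the same charge-separated structure. On the meta path that push-pull help should be lost. The forecaster expected that the ortho transition state would lie clearly below the meta one, and it guessed a size for the gap.

Here the level is ωB97M-V/def2-TZVP//B3LYP-D3(BJ)/def2-SVP in the gas phase, energies are told in electronic energy and a barrier is measured from the separated molecules, save where something else is named. On the two barriers, the blind forecast that the ortho path would have the lower barrier holds: the barrier in electronic energy above the separated molecules at ωB97M-V/def2-TZVP//B3LYP-D3(BJ)/def2-SVP in the gas phase on the meta path, 18.4 kcal/mol, is higher than that on the ortho path, 15.2 kcal/mol. The blind forecast of 3.0 kcal/mol for the gap by which the ortho path would lie below the other, both barriers taken in electronic energy above the separated molecules at ωB97M-V/def2-TZVP//B3LYP-D3(BJ)/def2-SVP in the gas phase, came out 0.2 kcal/mol too small, which counts as a hit.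

Follow each path now to its transition state. You need a yardstick here: by bond order is meant the Wiberg bond order in the IAO basis, at B3LYP-D3(BJ)/def2-SVP. What do you find on the ortho path? In the optimised structure, C6-C3 at the ortho transition state, 2.75 Å, is longer than C4-C2, 2.08 Å. How far has each of these bonds come? C4-C2 stands at 38% of its change in bond order at the ortho transition state, and C6-C3 stands at 11% of its change in bond order. C4-C2 is further along than C6-C3 at the ortho transition state.

Turn now to the meta path. There the calculation finds that C6-C2 at the meta transition state, 2.19 Å, is shorter than C4-C3, 2.35 Å. And how far have the meta bonds come? C4-C3 stands at 25% of its change in bond order at the meta transition state, and C6-C2 stands at 31% of its change in bond order.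

Now set the two paths against each other. The ortho path is favoured over the meta path, of the paths computed. In the calculation, the barrier in electronic energy above the separated molecules at ωB97M-V/def2-TZVP//B3LYP-D3(BJ)/def2-SVP in the gas phase of the meta path lies 3.2 kcal/mol above that of the ortho path.

Do the two products differ in energy? The reaction energy in electronic energy between the separate, relaxed molecules of the two sides at ωB97M-V/def2-TZVP//B3LYP-D3(BJ)/def2-SVP in the gas phase on the ortho path, -64.6 kcal/mol, and that on the meta path, -64.3 kcal/mol, are about the same. Where do the transition states stand on their paths? The transition state is early in both paths. Take one last look, with the functional used for the geometries: how do the two barriers compare there? The barrier in electronic energy above the separated molecules at B3LYP-D3(BJ)/def2-SVP in the gas phase on the meta path, 12.8 kcal/mol, is higher than that on the ortho path, 5.9 kcal/mol.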